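`O=[S@@:8]1[CH2:5][C:3](c2cccc(Cl)c2)=[CH:9][CH2:6][O:4]1`

The question is what becomes of the bonds C5-S8 and C6-O4 in `O=[S@@:8]1[CH2:5][C:3](c2cccc(Cl)c2)=[CH:9][CH2:6][O:4]1>>O=[S:8]=[O:4].Clc1cccc([C:3](=[CH2:5])[CH:9]=[CH2:6])c1`, and what stands on each side of the arrow.

The step drawn here, read from left to right, is a retro-hetero-Diels-Alder loss of sulfur dioxide from a sultine to a diene.

C5-S8 and C6-O4 are the two bonds to break, and the product side joins no pair of atoms that stood unbonded in the reactant. The reactant, `O=[S@@:8]1[CH2:5][C:3](c2cccc(Cl)c2)=[CH:9][CH2:6][O:4]1`, is a six-membered ring that runs S8, C5, C3, C9, C6, O4 and closes back onto S8. S8 carries a doubly bonded oxygen outside the ring and is drawn with a defined configuration. C5 and C6 are methylene carbons, and C9 bears one hydrogen. C3 carries a phenyl ring whose chlorine stands meta to the attachment at C3. The product side holds two separate molecules. One is `O=[S:8]=[O:4]`, in which O4-S8 rises to a double bond and S8 is no longer a stereocentre. The other is the diene `[CH2:6]=[CH:9][C:3](=[CH2:5])c1cccc(Cl)c1`, an open chain of C5, C3, C9 and C6 with the chlorophenyl group on C3. In this chain C5-C3 rises to a double bond, C9-C6 rises to a double bond, and C3-C9 drops to a single bond.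

The comparison is of electronic energies in the gas phase; a reaction energy is the difference between the separate, relaxed molecules of the two sides; one set of geometries, optimised at B3LYP-D3(BJ)/def2-SVP, serves both levels.

This step's reaction energy reads 16.3 kcal/mol at B3LYP-D3(BJ)/def2-SVP and 10.0 kcal/mol at ωB97M-V/def2-TZVP, a shift of -6.3 kcal/mol.

Among the 326 steps counted for this class, the median shift is -5.8 kcal/mol and eight of ten fall between -6.9 kcal/mol and -4.1 kcal/mol; this step, one of those counted, lies inside that span.

With a further step of this class in hand, take 5.8 kcal/mol off the value at B3LYP-D3(BJ)/def2-SVP, and the result estimates that step's reaction energy at ωB97M-V/def2-TZVP, give or take 1.7 kcal/mol, that span's farthest reach from its median; it is the shift's spread that the margin measures: how near either level comes to the true value is another matter.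

This step by the rule: 16.3 kcal/mol less 5.8 kcal/mol comes to 10.5 kcal/mol, where ωB97M-V/def2-TZVP gives 10.0 kcal/mol; the difference, 0.5 kcal/mol, is inside the margin.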